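`C[Se][C@H]1C[C@:3]2(C)[N:5]=[CH:4][C@H:8]1[N:9]=[N:7]2>>C[Se][C@H]1C[C:3](C)=[N:5][CH:4]=[CH:8]1.[N:9]#[N:7]`

`COC(=O)[C@@:3]12C[C@H]([Se]C)[C@@H:8]([CH:4]=[N:5]1)[N:9]=[N:7]2>>COC(=O)[C:3]1=[N:5][CH:4]=[CH:8][C@@H]([Se]C)C1.[N:9]#[N:7]`

As drawn, from left to right, either reaction is a retro-Diels-Alder loss of dinitrogen from the bridged adduct of an azine and an alkene or allene.

One group separates the two drawings, the group on C3: the methyl member has a methyl group there, and the methoxycarbonyl member has a methoxycarbonyl group, an ester joined to C3 through its carbonyl carbon. The rest of the skeleton is common to both. Each reactant is a bridged bicycle with C3 and C8 as its bridgeheads. Three bridges of two atoms each link them: the nitrogen pair N7 and N9, the imine pair N5 and C4, and a saturated pair made of a ring methylene on C3 and a carbon on C8 that carries a methylselanyl group. In both reactions two bonds break, C3-N7 and N9-C8, and no bond forms between atoms that were unconnected. N7-N9 becomes the triple bond of dinitrogen. In the ring that remains, C3-N5 rises to a double bond, C4-N5 drops to a single bond and C8-C4 rises to a double bond. The varied group therefore sits directly on a reacting atom, C3, an end of the breaking bond C3-N7. The products are dinitrogen and a six-membered ring with one nitrogen, N5, which keeps the methylselanyl group and has the varied group on C3.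

A gap is called only where it is larger than 1.0 kcal/mol; the kind of energy and the level stay the same throughout: electronic energy, at B3LYP-D3(BJ)/def2-SVP; for either member a barrier is the height above the reactant at its lowest located minimum; each structure is the one optimised in the gas phase, with the solvent model added by a single-point calculation.

The barriers in the gas phase are 8.1 kcal/mol for the methyl member and 6.7 kcal/mol for the methoxycarbonyl member; between the two lies a gap of 1.4 kcal/mol, the methoxycarbonyl member being the lower.

In a conductor-like polarizable continuum model of acetonitrile the barrier is 9.0 kcal/mol for the methyl member and 7.1 kcal/mol for the methoxycarbonyl member, a gap of 1.9 kcal/mol with the methoxycarbonyl member as the lower.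

Set against the gas phase, the conductor-like model of acetonitrile moves the methyl member's barrier by +0.9 kcal/mol and the methoxycarbonyl member's by +0.4 kcal/mol; with its sign, as the methoxycarbonyl member's barrier less the methyl member's, the gap reads -1.4 kcal/mol and then -1.9 kcal/mol: a move of 0.5 kcal/mol.

For the 416 pairs counted in this class, which 385 reactions make up, 1.7 kcal/mol is the median size of a barrier's move and 0.1 kcal/mol that of a gap's; eight of ten gaps move by 0.3 kcal/mol or less; the order that is called in the gas phase, in 71 pairs, stands in the conductor-like model of acetonitrile in 44, is turned round in none and is too close to call in 27; this pair is among those counted.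

If a further pair of this class is in question, carry the gap over from the gas phase to the conductor-like model of acetonitrile unchanged and allow 0.3 kcal/mol, which covers eight cases of ten; the barriers themselves move at least twice as far: 1.7 kcal/mol in the median against 0.1 kcal/mol; what is counted is what the change of medium does to a pair's gap, not the error of the continuum model.

With 0.5 kcal/mol, the move of this pair's gap lies beyond the allowance of 0.3 kcal/mol; the order of the two holds, with the methoxycarbonyl member the lower in the gas phase as in the conductor-like model of acetonitrile.

How often such an estimate holds was counted on some computed cases of the class; for further cases it may hold less often.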